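`COC[NH2+:8][BH3-:7].[CH2:4]=[O:3]`

Two bonds have to be made, H8-O3 and H7-C4, and two have to be broken, H8-N8 and B7-H7, and we write them beside the step as drawn: `COC[NH2+:8][BH3-:7].[CH2:4]=[O:3]>>COC[NH:8][BH2:7].[CH3:4][OH:3]`. The step drawn here, read from left to right, is a transfer of two hydrogens from an amine borane to a carbonyl group.

Let us read the left side slowly. In `COC[NH2+:8][BH3-:7]` the nitrogen N8 bears a formal positive charge and the boron B7 a formal negative one, and the two atoms are bonded to each other. N8 carries H8 and a second hydrogen, along with a methoxymethyl group. B7 carries H7 and two other hydrogens. In `[CH2:4]=[O:3]` C4 and O3 share a double bond, and C4 bears two hydrogens.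

Now the right side. The molecule `COC[NH:8][BH2:7]` has neither H8 nor H7, and N8 and B7 carry no formal charge. In `[CH3:4][OH:3]` the former H7 sits on C4 and the former H8 sits on O3, and C4-O3 drops to a single bond. So H7 passes from B7 to C4, and H8 passes from N8 to O3. One hydrogen leaves the formally negative atom, the other leaves the formally positive atom.

That leaves us with questions the drawing cannot answer. Where, along the stretch of the path in which the bonds change, does the transition state lie? How high does it stand? Do the four bonds change together or one after the other? How much energy separates the two ends of the path?

We need a scale for all this. Unless something else is named, an energy here is an electronic energy at B3LYP-D3(BJ)/def2-SVP in the gas phase, and a barrier is counted from the complex of the two partners. For the bonds, the charges are IAO charges and the bond orders are of Wiberg's kind, in the IAO basis.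

Let us follow the reaction from the reactant end. The atoms to keep our eyes on are H8 and H7, each with an old neighbour and a new one: H8 with N8 and O3, H7 with B7 and C4. At 26% of the stretch of the path in which the bonds change the electronic energy at B3LYP-D3(BJ)/def2-SVP in the gas phase is 6.1 kcal/mol above the complex of the two partners, with H8-O3 at 1.57 Å (bond order 0.14), H7-C4 at 1.62 Å (0.23), H8-N8 at 1.06 Å (0.74), B7-H7 at 1.27 Å (0.72).

Next we look for the top of the climb. The transition state comes at 38% of the stretch of the path in which the bonds change. Judged by how far the bond changes have come, the transition state is early.

How high is that top? The calculation gives a 7.4 kcal/mol barrier in electronic energy above the complex of the two partners at B3LYP-D3(BJ)/def2-SVP in the gas phase. Beside it we write an 11.7 kcal/mol barrier in electronic energy above the complex of the two partners at ωB97M-V/def2-TZVP//B3LYP-D3(BJ)/def2-SVP in the gas phase.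

What are the four bonds doing along the way? Along the path the bonds change in one stage. Let us set them side by side, pair by pair, at the saddle point. At the transition state, B7-H7 and H7-C4 are about equally far along, and H8-O3 and H8-N8 are about equally far along at the transition state. At the transition state, B7-H7 is further along than H8-O3.

Each of the four also has its own midpoint on the stretch, and we mark those on the board too. B7-H7 is half changed at 39% of the stretch of the path in which the bonds change, and H7-C4 is half changed at 40% of that stretch. H8-O3 is half changed at 45% of that stretch, and H8-N8 is half changed at 46% of that stretch.

Now we move on past the top and look once more at H8 and H7, at their new neighbours O3 and C4 and at their old ones N8 and B7. At 74% of the stretch of the path in which the bonds change the electronic energy at B3LYP-D3(BJ)/def2-SVP in the gas phase is 11.8 kcal/mol below the complex of the two partners, with H8-O3 at 0.98 Å (bond order 0.76), H7-C4 at 1.11 Å (0.87), H8-N8 at 1.73 Å (0.11), B7-H7 at 1.83 Å (0.09).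

The point at 74% of that stretch is not the path's end: its energy stands 10.1 kcal/mol above the minimum at the product end of the path. We finish with a reaction energy of -21.9 kcal/mol in electronic energy between the minima at the two ends of the path at B3LYP-D3(BJ)/def2-SVP in the gas phase.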